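`C/[N+:9]([O-:2])=[CH:6]/c1cccc(Cl)c1.C1[CH:7]=[CH:4]1`

The question is which bonds change in this step, between which labelled atoms, and what sits at those atoms. In the structures as drawn, a meta-chlorophenyl group and one hydrogen sit on C6 of the nitrone, a methyl group sits on N9, and O2 is bonded to N9 alone, while C7 and C4 of the alkene each carry one hydrogen and share a methylene group in a three-membered ring. The step reads `C/[N+:9]([O-:2])=[CH:6]/c1cccc(Cl)c1.C1[CH:7]=[CH:4]1>>C[N:9]1[O:2][C@H:4]2C[C@H:7]2[C@@H:6]1c1cccc(Cl)c1`. The step drawn here, read from left to right, is a 1,3-dipolar cycloaddition of a nitrone to an alkene. N9 is the middle atom of the dipole, with the positive formal charge on N9, the negative formal charge on O2, and a double bond from N9 to C6. C6-C7 forms and O2-C4 forms. C6-N9 drops to a single bond, and C7-C4 drops to a single bond. The product `C[N:9]1[O:2][C@H:4]2C[C@H:7]2[C@@H:6]1c1cccc(Cl)c1` carries no formal charge and holds a five-membered ring of N9, O2, C4, C7 and C6, which shares C7 and C4 with the three-membered ring; C4, C7 and C6 are stereocentres as drawn. In the transition state the reacting atoms form a ring of five atoms, and its shape is endo: the methylene group bonded to C7 and C4 points to the side of N9. Every barrier here is an electronic energy at B3LYP-D3(BJ)/def2-SVP; nothing was optimised in a solvent model: the gas-phase geometries are kept, and the energy in such a model is computed on them as they are; each barrier stands above the separated molecules. In the gas phase this step's barrier is 5.0 kcal/mol; in a conductor-like polarizable continuum model of acetonitrile it is 7.8 kcal/mol, and the shift is +2.8 kcal/mol. In the class as counted, 489 steps, the barrier shifts by a median of +3.0 kcal/mol, in eight of ten steps by +1.6 kcal/mol to +4.4 kcal/mol; this step, itself counted, lies within that span. When a further step of the class is taken up, the estimate of the barrier in the conductor-like model of acetonitrile is the value in the gas phase plus 3.0 kcal/mol; the margin that goes with the estimate is 1.4 kcal/mol (so far does the span reach from its median); what the margin covers is the shift's spread among the counted steps, not a model's error. Taking this step as the case, 5.0 kcal/mol plus 3.0 kcal/mol is 8.0 kcal/mol; in the conductor-like model of acetonitrile the calculation finds 7.8 kcal/mol, and that leaves 0.2 kcal/mol, inside the margin; had nothing been added, 2.8 kcal/mol would lie between the two.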